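`CO[C:4](=[O:6])[N-:3][N+:1]#[C:9]c1ccoc1>>CO[c:4]1[o:6][c:9](-c2ccoc2)[n:1][n:3]1`

`CO[C:4](=[O:6])[N-:3][N+:1]#[C:9]c1ccc(C(F)(F)F)cc1>>CO[c:4]1[o:6][c:9](-c2ccc(C(F)(F)F)cc2)[n:1][n:3]1`

The two reactions shown share their class: either one, taken from left to right as drawn, is a ring closure of an N-acyl nitrile imine to a 1,3,4-oxadiazole.

The single change between the two structures is the group on C9: a 3-furyl ring in the 3-furyl member, a 4-(trifluoromethyl)phenyl ring in the 4-(trifluoromethyl)phenyl member. Everything else in these notes goes for both members.

Left-hand side: an open chain. The methoxy group sits on the carbonyl carbon C4, and C4 carries O6 through a double bond and N3 through a single bond. N3 has the formal negative charge. It is bonded to N1, which has the formal positive charge and a triple bond to C9.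

Right-hand side: a neutral five-membered ring, the oxadiazole. Its ring atoms are O6, C4, N3, N1 and C9.

New on the right is the single bond C9-O6, which closes the ring. No bond is gone outright. The drawn bond types differ too: C4-O6 drops to a single bond, N3-C4 rises to a double bond, and C9-N1 is a triple bond on the left and a double bond on the right.

Where the changed group sits: on each side it is bonded directly to C9, an atom whose bonds change and one end of the new ring bond. In the 4-(trifluoromethyl)phenyl member, the trifluoromethyl group itself stands on the phenyl carbon opposite the one bonded to C9.

Neither kind of energy has structures of its own: structures and harmonic frequencies are those of B3LYP-D3(BJ)/def2-SVP; the four reaction energies are computed at B3LYP-D3(BJ)/def2-SVP for the gas phase; which member has the lower, that is the more negative, reaction energy is said only for differences above 1.0 kcal/mol; both reaction energies are defined alike: the difference between the reactant and the product, each at its lowest located minimum, with the left-hand side subtracted; the conditions behind a free energy are an ideal gas at 1 atm for each molecule, and 298.15 K.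

In electronic energy the reaction energy of the 3-furyl member is -22.3 kcal/mol and that of the 4-(trifluoromethyl)phenyl member -24.8 kcal/mol, so that the 4-(trifluoromethyl)phenyl member lies 2.5 kcal/mol lower.

For the reaction energy in free energy the calculation returns -17.9 kcal/mol for the 3-furyl member and -21.0 kcal/mol for the 4-(trifluoromethyl)phenyl member; the two differ by 3.1 kcal/mol, with the 4-(trifluoromethyl)phenyl member the lower.

On paper, the 4-(trifluoromethyl)phenyl member's reaction forwards and the 3-furyl member's backwards add up to an exchange, whose energy is the 4-(trifluoromethyl)phenyl member's reaction energy less the 3-furyl member's.

The shifts from electronic energy to free energy are +4.4 kcal/mol (the 3-furyl member) and +3.8 kcal/mol (the 4-(trifluoromethyl)phenyl member); the difference reads -2.5 kcal/mol in electronic energy and -3.1 kcal/mol in free energy and so changes by 0.6 kcal/mol.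

For 56 pairs from 53 reactions of the class, this change of the kind of energy shifts a reaction energy by 3.7 kcal/mol and the difference within a pair by 0.3 kcal/mol, median sizes; in eight pairs out of ten the difference changes by at most 0.7 kcal/mol; 30 pairs can be ranked in electronic energy, and in free energy the ranking is unchanged in 29, reversed in none and lost, as too close, in 1; this pair was itself counted.

If a further pair from the class is to be judged, carry the difference in electronic energy over unchanged; eight times out of ten the difference in free energy lies within 0.7 kcal/mol of that; the ranking is kept in 29 of 30 ranked pairs; single reaction energies are shifted at least twice as much, 3.7 kcal/mol against 0.3 kcal/mol in the median; whether the harmonic treatment is right in itself, these counts do not say.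

Held against that rule, this pair's difference changes by 0.6 kcal/mol, within the rule's 0.7 kcal/mol; in electronic energy as in free energy, the lower reaction energy belongs to the 4-(trifluoromethyl)phenyl member.

How often such an estimate holds was counted on some computed cases of the class; for further cases it may hold less often.

On the same geometries the more reliable ωB97M-V/def2-TZVP gives electronic reaction energies of -31.3 kcal/mol for the 3-furyl member and -34.9 kcal/mol for the 4-(trifluoromethyl)phenyl member.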